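`COC(=O)[CH:4]=[N+:6]=[N-:8].CCOC(=O)C[C:3]#[CH:7]`

C4 carries one hydrogen and a methyl ester group, and it is bonded to N6, which is bonded in turn to the end nitrogen N8. On the triple bond, C3 carries a methylene linked to an ethyl ester group and C7 carries only a hydrogen: `COC(=O)[CH:4]=[N+:6]=[N-:8].CCOC(=O)C[C:3]#[CH:7]>>CCOC(=O)C[C:3]1=[CH:7][N:8]=[N:6][C@H:4]1C(=O)OC`. The step drawn here, read from left to right, is a 1,3-dipolar cycloaddition of a diazo compound to an alkyne. C4-C3 and N8-C7 are the two bonds that form, and the product has a ring of five atoms, with a hydrogen and the methyl ester group on C4.

How high should the barrier be? The forecaster reasoned that a methylene ester group would do little to activate the alkyne. It reasoned that the diazo compound would have to give up part of the conjugation with its ester in the transition state. Both points should stand against an easy addition. For the whole step, the forecaster reasoned that the two new bonds would make the reaction strongly downhill. It thought that the lost conjugation of the ester at C4 would give a part of this back.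

From here on, energies are given in electronic energy at ωB97M-V/def2-TZVP//B3LYP-D3(BJ)/def2-SVP in the gas phase and a barrier is counted from the separated molecules, unless something else is named. The addition faces a 16.6 kcal/mol barrier at ωB97M-V/def2-TZVP//B3LYP-D3(BJ)/def2-SVP in the gas phase, in electronic energy, above the separated molecules. Concerning the height of this climb, the blind forecast of 19.0 kcal/mol for the barrier in electronic energy above the separated molecules at ωB97M-V/def2-TZVP//B3LYP-D3(BJ)/def2-SVP in the gas phase was 2.4 kcal/mol too high.

Electronic energy is the bare starting kind. Zero-point energy is the vibrational energy that a molecule keeps even in its lowest state. With it, the saddle point stands at a 17.7 kcal/mol barrier at ωB97M-V/def2-TZVP//B3LYP-D3(BJ)/def2-SVP in the gas phase, in electronic energy with zero-point energy, above the separated molecules. Enthalpy puts the climb at a 17.1 kcal/mol barrier at ωB97M-V/def2-TZVP//B3LYP-D3(BJ)/def2-SVP in the gas phase, in enthalpy, above the separated molecules. Free energy comes in at a 31.2 kcal/mol barrier at ωB97M-V/def2-TZVP//B3LYP-D3(BJ)/def2-SVP in the gas phase, in free energy (harmonic, 1 atm), above the separated molecules. The low modes after Grimme give a 31.9 kcal/mol barrier at ωB97M-V/def2-TZVP//B3LYP-D3(BJ)/def2-SVP in the gas phase, in free energy (low modes after Grimme, 1 atm), above the separated molecules. A change of standard state gives a 29.3 kcal/mol barrier at ωB97M-V/def2-TZVP//B3LYP-D3(BJ)/def2-SVP in the gas phase, in free energy (harmonic, 1 M), above the separated molecules, and with the Grimme low modes a 30.0 kcal/mol barrier at ωB97M-V/def2-TZVP//B3LYP-D3(BJ)/def2-SVP in the gas phase, in free energy (low modes after Grimme, 1 M), above the separated molecules.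

Where else can the count begin? The two partners can first sit together in a complex, and that minimum is a starting point of its own. From this complex the calculation finds a 24.9 kcal/mol barrier at ωB97M-V/def2-TZVP//B3LYP-D3(BJ)/def2-SVP in the gas phase, in electronic energy, above the complex of the two partners. Free energy from that zero gives a 27.9 kcal/mol barrier at ωB97M-V/def2-TZVP//B3LYP-D3(BJ)/def2-SVP in the gas phase, in free energy (harmonic, 1 M), above the complex of the two partners. Counted from the complex of the two partners the barrier in electronic energy at B3LYP-D3(BJ)/def2-SVP in the gas phase is 11.8 kcal/mol higher than counted from the separated molecules. Keep basis-set superposition in mind: with a double-zeta basis, partners that sit close use each other's basis functions, so the complex and the saddle point both come out a few kcal/mol too low relative to the separated molecules.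

Now to where the step leads. The two sides show a reaction energy of -52.0 kcal/mol at ωB97M-V/def2-TZVP//B3LYP-D3(BJ)/def2-SVP in the gas phase, in electronic energy, between the separate, relaxed molecules of the two sides. The blind forecast of -38.0 kcal/mol for the reaction energy in electronic energy between the separate, relaxed molecules of the two sides at ωB97M-V/def2-TZVP//B3LYP-D3(BJ)/def2-SVP in the gas phase was 14.0 kcal/mol too high. The path has a reaction energy of -43.6 kcal/mol at ωB97M-V/def2-TZVP//B3LYP-D3(BJ)/def2-SVP in the gas phase, in electronic energy, between the minima at the two ends of the path. Its ends also show a reaction energy of -38.7 kcal/mol at B3LYP-D3(BJ)/def2-SVP in the gas phase, in electronic energy, between the minima at the two ends of the path.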